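Groups first, read off `Br[C:4]#[N+:6][O-:5].CC[C:1]#[C:7]C(=O)OC>>CC[c:1]1[c:4](Br)[n:6][o:5][c:7]1C(=O)OC`: a bromine on C4, an ethyl group on C1, a methyl ester on C7. As drawn, from left to right, this step is a 1,3-dipolar cycloaddition of a nitrile oxide to an alkyne. On the left stand two molecules. `[O-:5][N+:6]#[C:4]Br` is the chain C4, N6, O5, with a triple bond C4-N6, a formal plus charge on N6 and a formal minus charge on O5. `CC[C:1]#[C:7]C(=O)OC` is an open-chain alkyne with the triple bond C1-C7 in mid-chain. The ethyl group joins C1 through its methylene carbon. The ester joins C7 through its carbonyl carbon, and its other oxygen carries the methyl group. On the right stands one neutral molecule, `CC[c:1]1[c:4](Br)[n:6][o:5][c:7]1C(=O)OC`, with a ring of five atoms, running C1, C4, N6, O5, C7. Two bonds are new there: C4-C1 links the nitrile oxide's carbon to the alkyne carbon with the ethyl group, and O5-C7 links the nitrile oxide's oxygen to the alkyne carbon with the ester. No bond drawn on the left is gone from the right. C4-N6 and C1-C7 are each a triple bond on the left and a double bond in the ring as drawn. Both levels are run on one set of geometries, from B3LYP-D3(BJ)/def2-SVP; all energies are electronic energies in the gas phase; by reaction energy is meant the difference between the separate, relaxed molecules of the two sides. For this step the calculation gives a reaction energy of -89.3 kcal/mol at B3LYP-D3(BJ)/def2-SVP and of -92.9 kcal/mol at ωB97M-V/def2-TZVP; that is a shift of -3.6 kcal/mol. In this class, with 231 steps counted, the same change of level shifts the reaction energy by -3.5 kcal/mol in the median, by -4.5 kcal/mol to -2.6 kcal/mol in eight of ten; this step, one of those counted, lies inside that span. With a further step of this class in hand, the reaction energy at ωB97M-V/def2-TZVP is estimated as the one at B3LYP-D3(BJ)/def2-SVP less 3.5 kcal/mol, allowing 1.0 kcal/mol, that span's farthest reach from its median; the margin is on the shift between the two levels alone, not on how accurate either level is. Applied to this step, the rule turns -89.3 kcal/mol into -92.8 kcal/mol (less 3.5 kcal/mol); at ωB97M-V/def2-TZVP the calculation gives -92.9 kcal/mol; 0.1 kcal/mol apart, inside the margin.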